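The forecaster could see the structures of one reaction, `CCOc1cccc([C:7]#[N+:4][S-:8])c1.C[CH:9]=[CH2:1]>>CCOc1cccc([C:7]2=[N:4][S:8][C@H:9](C)[CH2:1]2)c1`, and the bonds that change in it. It could see no number from any calculation: no energy, no length, no charge.

The step drawn here, read from left to right, is a 1,3-dipolar cycloaddition of a nitrile sulfide to an alkene.

Partner A is `CCOc1cccc([C:7]#[N+:4][S-:8])c1`, which bears N4, C7 and S8, and partner B is `[CH2:1]=[CH:9]C`, which bears C1 and C9. In partner A, C7 carries the aryl ring with its ethoxy group and is triply bonded to N4, and N4 is joined to S8. In partner B, C1 is the methylene end and C9 carries the methyl group. Two bonds form, C7-C1 and S8-C9. C1-C9 drops to a single bond, and C7-N4 drops to a double bond. The product holds a five-membered ring.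

What lengths would somebody expect for the forming bonds from these drawings alone? The forecaster reasoned that C7 would be the electrophilic end of the dipole. It expected the sulfur to be the soft terminus. The forecaster thought that C1 would carry the larger frontier coefficient of the alkene. It expected C7 to approach C1 most closely. It reasoned that a large sulfur atom with long bonds would reach toward C9 from a greater distance. The forecaster guessed one length for each forming bond, with S8-C9 the longer of the two.

Where should the transition state lie along the path? The forecaster reasoned that a fragile, high-energy dipole would form a stable ring in a strongly exergonic step. It concluded that such a reactive dipole should pass through an early transition state. Both forming bonds should still be long at that point.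

How high should the barrier be? The forecaster reasoned that an alkene without activation would not let the barrier vanish. It expected the loss of entropy on bringing the partners together to add to the free energy. It guessed one value for this barrier, counted from the complex of the two partners.

Now the calculation. The path runs in one stage.

The first question was the pair of forming bonds. The optimised structure has C7-C1 at 2.24 Å at the transition state. The forecast of 2.20 Å for C7-C1 came out 0.04 Å too short, which counts as a hit. At the sulfur end stands S8-C9 at 2.79 Å. The forecast of 2.60 Å for S8-C9 came out 0.19 Å too short. The ring of the product closes with C7-C1 at 1.52 Å at the product end of the path and S8-C9 at 1.86 Å.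

Two further quantities now enter, and charges are IAO charges and bond orders are Wiberg bond orders in the IAO basis, at B3LYP-D3(BJ)/def2-SVP. How far have the bonds come? The forming bonds show a C7-C1 bond order of 0.29 at the transition state and an S8-C9 bond order of 0.24. The two bonds already present in the partners carry a C7-N4 bond order of 2.12 and a C1-C9 bond order of 1.66. C7-C1 stands at 29% of its change in bond order, and S8-C9 stands at 25% of its change in bond order. On average the two forming bonds stand at 27% of their change in bond order.

Where does that place the transition state along the path? The blind forecast that the transition state would be early holds: this is an early transition state.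

Does charge pass between the partners on the way up? The two molecules carry a net charge of 0.00 e on partner A at the transition state and a net charge of 0.00 e on partner B at the transition state. On single atoms the picture is this: the sulfur appears as S8 with a charge of -0.11 e at the reactant end of the path and as S8 with a charge of 0.01 e at the transition state. The carbon end of partner A shows C7 with a charge of 0.11 e at the reactant end of the path and C7 with a charge of 0.11 e at the transition state.

Next come the frontier orbitals of the two molecules. Partner A has the HOMO of partner A at -5.7 eV at B3LYP-D3(BJ)/def2-SVP and the LUMO of partner A at -1.8 eV at B3LYP-D3(BJ)/def2-SVP. Partner B has the HOMO of partner B at -7.0 eV at B3LYP-D3(BJ)/def2-SVP and the LUMO of partner B at 0.4 eV at B3LYP-D3(BJ)/def2-SVP. The gap from the HOMO of partner B to the LUMO of partner A at B3LYP-D3(BJ)/def2-SVP, 5.2 eV, is smaller than the gap from the HOMO of partner A to the LUMO of partner B at B3LYP-D3(BJ)/def2-SVP, 6.1 eV.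

That leaves the energies. Unless something else is named, an energy here is a free energy (harmonic, 1 atm) at ωB97M-V/def2-TZVP on geometries from B3LYP-D3(BJ)/def2-SVP in the gas phase, and a barrier is counted from the complex of the two partners. The step as a whole comes to a -38.9 kcal/mol reaction energy in free energy (harmonic, 1 atm) between the minima at the two ends of the path at ωB97M-V/def2-TZVP//B3LYP-D3(BJ)/def2-SVP in the gas phase.

What does it cost to bring the two partners into their shapes at the transition state, and what comes back from their contact? The 15.7 kcal/mol of electronic energy to distort partner A, the 4.9 kcal/mol of electronic energy to distort partner B and the electronic interaction energy of -14.7 kcal/mol between them add up to the barrier of 5.9 kcal/mol in electronic energy above the separated molecules at B3LYP-D3(BJ)/def2-SVP in the gas phase.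

The last height to settle is a barrier in free energy (harmonic, 1 atm) above the complex of the two partners at ωB97M-V/def2-TZVP//B3LYP-D3(BJ)/def2-SVP in the gas phase that comes to 18.2 kcal/mol. The blind forecast of 20.0 kcal/mol for the barrier in free energy (harmonic, 1 atm) above the complex of the two partners at ωB97M-V/def2-TZVP//B3LYP-D3(BJ)/def2-SVP in the gas phase came out 1.8 kcal/mol too high, which counts as a hit.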